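Start with the drawn structures. The methoxy compound rearranges like this: `CO[C:4](=[CH2:9])[CH2:3][O:1][C:2]#[N:7]>>CO[C:4]([CH2:9][N:7]=[C:2]=[O:1])=[CH2:3]`. C4 carries the methoxy group. It is bonded to C9, a methylene end, through the double bond, and to C3, a methylene carbon that holds O1. O1 in turn carries the cyano group, C2 joined to N7. Swap the methoxy group on C4 for a methoxycarbonyloxy group and the starting material becomes `[CH2:9]=[C:4]([CH2:3][O:1][C:2]#[N:7])OC(=O)OC`; the rest of the molecule is untouched. In both compounds N7-C9 forms and O1-C3 breaks, while C3-C4 and O1-C2 rise to double bonds, C4-C9 drops to a single bond and C2-N7 drops from a triple to a double bond. At the transition state the reacting atoms form a ring of six atoms.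

The changed group stands on C4, an atom that keeps the same three neighbours. C4 is next to C3, where O1 leaves, and next to C9, where N7 arrives. What does the swap do to the barrier? And at the transition state, what happens at the bond that breaks, at the bond that forms, and to the charges on the reacting atoms?

For the energies, the level here is ωB97M-V/def2-TZVP//B3LYP-D3(BJ)/def2-SVP in the gas phase and the kind of energy electronic energy, save where another is named; a barrier is measured from the reactant at its lowest located minimum. Comparing the two compounds, from the methoxycarbonyloxy member to the methoxy member the barrier in electronic energy above the reactant at its lowest located minimum at ωB97M-V/def2-TZVP//B3LYP-D3(BJ)/def2-SVP in the gas phase goes up by 1.9 kcal/mol, from 22.0 kcal/mol to 23.9 kcal/mol.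

Now to each transition state. Bond orders are Wiberg bond orders in the IAO basis and charges are IAO charges, at B3LYP-D3(BJ)/def2-SVP. Which has come further, the bond breaking at C3 or the bond forming at C9? O1-C3 is further along than N7-C9 at the transition state of the methoxycarbonyloxy member, and at the transition state of the methoxy member, O1-C3 is further along than N7-C9. Put side by side, the two members are about the same in the share of its change in bond order that N7-C9 has made, the share of its change in bond order that O1-C3 has made, the charge on N7, the charge on O1 and the charge on C3, all at the transition state.

Where does the step end? The reaction energy in electronic energy between the reactant and the product, each at its lowest located minimum at ωB97M-V/def2-TZVP//B3LYP-D3(BJ)/def2-SVP in the gas phase for the methoxycarbonyloxy member, -27.6 kcal/mol, and that for the methoxy member, -28.2 kcal/mol, are about the same. The pair of barriers has a second reading, in which the barrier in electronic energy above the reactant at its lowest located minimum at B3LYP-D3(BJ)/def2-SVP in the gas phase for the methoxycarbonyloxy member, 18.9 kcal/mol, and that for the methoxy member, 19.0 kcal/mol, are about the same.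

One reacting atom remains: C9, the methylene end that takes on N7. The charge on C9 at the transition state of the methoxy member, -0.23 e, is more negative than that at the transition state of the methoxycarbonyloxy member, -0.17 e. Does the charge on C9 go along with the barrier here?

In this pair the lower barrier in electronic energy above the reactant at its lowest located minimum at ωB97M-V/def2-TZVP//B3LYP-D3(BJ)/def2-SVP in the gas phase goes with the less negative charge on C9 at the transition state.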